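The structures as drawn place two groups directly on the reacting carbons: in `COC(=O)O[C:1]1=[C:7](C(=O)OC)[C@@H:8]2O[C@H:6]1[CH:3]=[CH:4]2>>COC(=O)O[C:1]#[C:7]C(=O)OC.o1[cH:8][cH:4][cH:3][cH:6]1`, a methyl carbonate oxygen stands on C1 and a methyl ester on C7. C1 and C7 are joined by a double bond in the reactant. Next to them stand the bridgehead carbons C6 and C8, each bound to the bridging oxygen, and C3 and C4 carry the second ring double bond. C8-C7 and C6-C1 are the two bonds that break. On the product side C1 and C7 are joined by a triple bond, and C8, C4, C3, C6 and the oxygen form a furan ring of five atoms. The step drawn here, read from left to right, is a retro-Diels-Alder loss of an alkyne from a 7-oxanorbornadiene to a furan.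

From these structures one would expect a price for losing two strong sigma bonds, only partly repaid by the new triple bond. The forecaster reasoned that the recovered furan ring should offset a good part of that price, and it expected the step to stay moderately uphill. The forecaster argued that the ester and the carbonate oxygen would stabilise the developing triple bond in a push-pull fashion. The forecaster mistakenly assumed that oxygen-bridged adducts of this kind should fragment easily under gentle heating, which is typical of furan's adducts with alkenes rather than with alkynes, and so it concluded that the barrier should be modest.

How high, then, is the saddle point? Throughout, the level is ωB97M-V/def2-TZVP//B3LYP-D3(BJ)/def2-SVP in the gas phase and the energies are given in electronic energy, unless something else is named; a barrier is counted from the reactant at its lowest located minimum. The calculation finds a 50.0 kcal/mol barrier in electronic energy above the reactant at its lowest located minimum at ωB97M-V/def2-TZVP//B3LYP-D3(BJ)/def2-SVP in the gas phase. The blind forecast of 31.0 kcal/mol for the barrier in electronic energy above the reactant at its lowest located minimum at ωB97M-V/def2-TZVP//B3LYP-D3(BJ)/def2-SVP in the gas phase came out 19.0 kcal/mol too low.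

That figure is bare electronic energy, and one saddle point can be quoted in several other kinds of energy. Zero-point energy is the energy of vibration that a molecule retains in its lowest vibrational state. With the zero-point term included, the calculation reports a 47.2 kcal/mol barrier in electronic energy with zero-point energy above the reactant at its lowest located minimum at ωB97M-V/def2-TZVP//B3LYP-D3(BJ)/def2-SVP in the gas phase. Enthalpy comes next, at a 48.0 kcal/mol barrier in enthalpy above the reactant at its lowest located minimum at ωB97M-V/def2-TZVP//B3LYP-D3(BJ)/def2-SVP in the gas phase. Free energy in the harmonic treatment stands at a 45.4 kcal/mol barrier in free energy (harmonic, 1 atm) above the reactant at its lowest located minimum at ωB97M-V/def2-TZVP//B3LYP-D3(BJ)/def2-SVP in the gas phase. The low modes after Grimme bring a 46.2 kcal/mol barrier in free energy (low modes after Grimme, 1 atm) above the reactant at its lowest located minimum at ωB97M-V/def2-TZVP//B3LYP-D3(BJ)/def2-SVP in the gas phase. Moving to the molar standard state, the harmonic treatment has a 45.4 kcal/mol barrier in free energy (harmonic, 1 M) above the reactant at its lowest located minimum at ωB97M-V/def2-TZVP//B3LYP-D3(BJ)/def2-SVP in the gas phase. With the Grimme low modes, that state has a 46.2 kcal/mol barrier in free energy (low modes after Grimme, 1 M) above the reactant at its lowest located minimum at ωB97M-V/def2-TZVP//B3LYP-D3(BJ)/def2-SVP in the gas phase.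

Where does the step lead? The path ends at a 24.7 kcal/mol reaction energy in electronic energy between the minima at the two ends of the path at ωB97M-V/def2-TZVP//B3LYP-D3(BJ)/def2-SVP in the gas phase. The geometry level shows a 19.1 kcal/mol reaction energy in electronic energy between the minima at the two ends of the path at B3LYP-D3(BJ)/def2-SVP in the gas phase. The separated products show a 31.2 kcal/mol reaction energy in electronic energy between the separate, relaxed molecules of the two sides at ωB97M-V/def2-TZVP//B3LYP-D3(BJ)/def2-SVP in the gas phase. The blind forecast of 18.0 kcal/mol for the reaction energy in electronic energy between the separate, relaxed molecules of the two sides at ωB97M-V/def2-TZVP//B3LYP-D3(BJ)/def2-SVP in the gas phase came out 13.2 kcal/mol too low.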